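`C[C:5](C)([C:6](=[O:2])[O-:1])[C:3](c1cccc(Cl)c1)=[O:4]`

All right, let us take this one slowly and start with what sits around C5. This carbon carries two methyl groups and two further neighbours. One neighbour is C6, the carboxylate carbon with its oxygens O1 and O2, and the formal charge stands on O1. The other is C3, the ketone carbon, which holds O4 and an aryl ring bearing a chlorine. The reaction as drawn is `C[C:5](C)([C:6](=[O:2])[O-:1])[C:3](c1cccc(Cl)c1)=[O:4]>>C[C:5](C)=[C:3](c1cccc(Cl)c1)[O-:4].[C:6](=[O:2])=[O:1]`. As drawn, from left to right, this step is a loss of carbon dioxide from a beta-keto carboxylate.

One bond breaks, C6-C5. On the product side, C5-C3 rises to a double bond, C3-O4 drops to a single bond, and O4 now wears the formal charge. O1-C6 gains double-bond character in the same step. So we have a single saddle point to think about, and our questions are simple ones. How high does it stand? And when we say "the barrier", which number do we mean? One saddle point can carry several numbers, all correct, and we want to walk through them one kind of energy at a time.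

We begin by agreeing on the convention: energies are given in electronic energy at ωB97M-V/def2-TZVP//B3LYP-D3(BJ)/ma-def2-SVP (with p functions on hydrogen) in a conductor-like polarizable continuum model of water and a barrier is counted from the reactant at its lowest located minimum, unless something else is named; the geometries were optimised in that medium too. For the bare electronic energy, the calculation finds a 25.1 kcal/mol barrier at ωB97M-V/def2-TZVP//B3LYP-D3(BJ)/ma-def2-SVP (with p functions on hydrogen) in a conductor-like polarizable continuum model of water, in electronic energy, above the reactant at its lowest located minimum.

Zero-point energy is the vibrational energy that every molecule keeps even in its lowest vibrational state. With that term included, we are looking at a 22.4 kcal/mol barrier at ωB97M-V/def2-TZVP//B3LYP-D3(BJ)/ma-def2-SVP (with p functions on hydrogen) in a conductor-like polarizable continuum model of water, in electronic energy with zero-point energy, above the reactant at its lowest located minimum.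

Thermal terms come next on the whiteboard, and here we write down a 23.0 kcal/mol barrier at ωB97M-V/def2-TZVP//B3LYP-D3(BJ)/ma-def2-SVP (with p functions on hydrogen) in a conductor-like polarizable continuum model of water, in enthalpy, above the reactant at its lowest located minimum. The move on to free energy brings us to a 21.1 kcal/mol barrier at ωB97M-V/def2-TZVP//B3LYP-D3(BJ)/ma-def2-SVP (with p functions on hydrogen) in a conductor-like polarizable continuum model of water, in free energy (harmonic, 1 atm), above the reactant at its lowest located minimum.

What about the low modes, and how we treat them? Handling them after Grimme, we arrive at a 21.5 kcal/mol barrier at ωB97M-V/def2-TZVP//B3LYP-D3(BJ)/ma-def2-SVP (with p functions on hydrogen) in a conductor-like polarizable continuum model of water, in free energy (low modes after Grimme, 1 atm), above the reactant at its lowest located minimum.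

The standard state is the remaining choice on our board, and with it we reach a 21.5 kcal/mol barrier at ωB97M-V/def2-TZVP//B3LYP-D3(BJ)/ma-def2-SVP (with p functions on hydrogen) in a conductor-like polarizable continuum model of water, in free energy (low modes after Grimme, 1 M), above the reactant at its lowest located minimum. Its harmonic counterpart is a 21.1 kcal/mol barrier at ωB97M-V/def2-TZVP//B3LYP-D3(BJ)/ma-def2-SVP (with p functions on hydrogen) in a conductor-like polarizable continuum model of water, in free energy (harmonic, 1 M), above the reactant at its lowest located minimum.

Now, where does the step lead once the carbon dioxide is gone?

The step ends with a 22.4 kcal/mol reaction energy at B3LYP-D3(BJ)/ma-def2-SVP (with p functions on hydrogen) in a conductor-like polarizable continuum model of water, in electronic energy, between the minima at the two ends of the path.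

The calculation gives a 22.9 kcal/mol reaction energy at ωB97M-V/def2-TZVP//B3LYP-D3(BJ)/ma-def2-SVP (with p functions on hydrogen) in a conductor-like polarizable continuum model of water, in electronic energy, between the minima at the two ends of the path.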